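Start with what you can read off the drawn structures. Take the fluoro member: `C[C:9](=[O:7])[CH:4]=[C:8]=[O:5].FC[CH:1]=[O:2]>>C[C:9]1=[CH:4][C:8](=[O:5])[O:2][C@@H:1](CF)[O:7]1`. Both members share the partner `C[C:9](=[O:7])[CH:4]=[C:8]=[O:5]`, and what varies is the aldehyde. What sits on the reacting atoms? C1, the aldehyde carbon, carries a hydrogen and a carbon chain. In the fluoro member, `[O:2]=[CH:1]CF`, the carbon next to C1 bears a single fluorine. In the difluoromethyl member, `[O:2]=[CH:1]CC(F)F`, the carbon next to C1 is a methylene group, and the carbon beyond it bears two fluorines. Now read the bonds. O7-C1 forms and C8-O2 forms. So the changed group stands right beside an atom that gains a bond.

What would you expect from these structures? The forecaster reasoned that the pull on electrons fades quickly with distance. It reasoned that a lone fluorine next to C1 would drain C1 harder than two fluorines one carbon away. The forecaster judged that the gate of this addition would be the willingness of C1 to accept O7, and that a more electron-poor C1 would do this better. The forecaster expected the fluoro member to have the lower barrier, and it expected a small gap because one fluorine against two distant ones would be no large electronic difference.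

To the energies, then: energies are given in electronic energy at ωB97M-V/def2-TZVP//B3LYP-D3(BJ)/def2-SVP in the gas phase, unless something else is named, and a barrier is counted from the separated molecules. The blind forecast that the fluoro member would have the lower barrier does not hold: the barrier in electronic energy above the separated molecules at ωB97M-V/def2-TZVP//B3LYP-D3(BJ)/def2-SVP in the gas phase for the fluoro member, 2.4 kcal/mol, is higher than that for the difluoromethyl member, 0.9 kcal/mol. On the size of the gap, the blind forecast of 1.5 kcal/mol for the gap by which the fluoro member would lie below the other, both barriers taken in electronic energy above the separated molecules at ωB97M-V/def2-TZVP//B3LYP-D3(BJ)/def2-SVP in the gas phase, came out 3.0 kcal/mol too large. Go from the fluoro member to the difluoromethyl member, and the barrier in electronic energy above the separated molecules at ωB97M-V/def2-TZVP//B3LYP-D3(BJ)/def2-SVP in the gas phase of the difluoromethyl member lies 1.5 kcal/mol below that of the fluoro member.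

Now open up the two transition states. Bond orders are Wiberg bond orders in the IAO basis, at B3LYP-D3(BJ)/def2-SVP. The changed group stands beside C1. The bonds to ask about are O7-C1 and then C8-O2. How far has each come? The two members are about the same in the mean share of their change in bond order that the two forming bonds have made, the share of its change in bond order that O7-C1 has made and the share of its change in bond order that C8-O2 has made, all at the transition state. Within the fluoro member, at the transition state of the fluoro member, C8-O2 and O7-C1 are about equally far along. How evenly do the two new bonds grow in each member? The synchronicity at the transition state of the fluoro member, 0.97, is larger than that at the transition state of the difluoromethyl member, 0.81. Where on the path do you find these saddle points? The transition state is early in both members. And where does the step end? The reaction energy in electronic energy between the separate, relaxed molecules of the two sides at ωB97M-V/def2-TZVP//B3LYP-D3(BJ)/def2-SVP in the gas phase for the fluoro member, -33.5 kcal/mol, and that for the difluoromethyl member, -34.3 kcal/mol, are about the same.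

The calculation also has a second pair of barriers for you to set beside the first. The barrier in electronic energy above the separated molecules at B3LYP-D3(BJ)/def2-SVP in the gas phase for the fluoro member, -3.1 kcal/mol, is higher than that for the difluoromethyl member, -5.0 kcal/mol.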